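Let us begin at the board with the two structures, written out as the step: `c1ccc([CH:9]=[O:4])c(n1)-c1cc(Cl)ccc1.C1C[C@@H]([C:2]([OH:10])=O)[N:11]([C:8]2=[CH:7]COCC2)C1>>c1(Cl)cccc(c1)-c1ncccc1[C@H:9]([C@H:7]1COCC/[C:8]1=[N+:11]1\CCC[C@H]1[C:2](=O)[O-:10])[OH:4]`. What happens here is an addition of a proline enamine to an aldehyde.

The forecaster thought first that the enamine carbon C7 would attack the aldehyde carbon C9 while the acid passed H10 to O4. The forecaster pictured one concerted step through a cyclic arrangement, with the acid anchoring the aldehyde. It reasoned that charge separation in the gas phase would be very costly without proton transfer, so the proton should be in flight at the transition state.

We stay with the forecaster for the height of the climb. The forecaster judged that the pyridine ring would activate the aldehyde. The enamine's ring oxygen, the forecaster thought, should slightly reduce the nucleophilicity of C7. Bond formation at a substituted ring carbon such as C7 should cost a little more than in a simple ketone-derived case. The forecaster argued that contact between the acid and O4 in the reference state should keep the electronic barrier down. It reasoned that the tighter cyclic arrangement and the lost zero-point energy of the moving proton should add to that barrier in the free energy, but it was mistaken about the zero-point energy, whose loss lowers a barrier.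

For the lengths, the forecaster reasoned that a product with separated charges would be poorly stabilised in the gas phase, so the step should be roughly thermoneutral or uphill. That would imply a fairly late transition state with the new carbon-carbon bond well advanced. The proton was thought to be past the midpoint toward O4.

Now we turn to the calculation. Counting starts at the complex of both partners, with gas-phase free energy (low modes treated after Grimme, 1 atm and 298 K). Both energies and geometries were computed with OrbMol v2 (a neural network potential).

How high is the climb? The computation finds a 16.0 kcal/mol barrier. The blind forecast of 13.0 kcal/mol for the barrier ended up 3.0 kcal/mol too low. Beside it we write a reaction energy of 2.3 kcal/mol, between the path's two minima. The barrier counts from a single conformer and arrangement of the partners, and a lower one may exist.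

Let us look at the new carbon-carbon bond. The saddle point has C9-C7 of length 2.00 Å in the transition state. The forecast of 2.00 Å for C9-C7 was right to the printed digit. GFN2-xTB supplied the bond orders, of Wiberg's kind. The same bond carries a C9-C7 bond order of 0.42 in the transition structure. In the product we find C9-C7 at 1.59 Å at the product end of the path.

We go back to the saddle point and take the neighbouring bonds. Within the enamine unit there is a C8-C7 bond order of 1.32 at the transition state, with an N11-C8 bond order of 1.38. The aldehyde carbon and its oxygen show an O4-C9 bond order of 1.42, and the acid group shows an O10-C2 bond order of 1.26.

That leaves the proton, H10, with its two partners. The saddle point has an H10-O10 bond order of 0.64, and on the other side an O4-H10 bond order of 0.20. Turning to distances, the reactant side has H10-O10 of length 0.98 Å at the start of the path, and the saddle point has H10-O10 measuring 1.05 Å at the saddle. On the receiving oxygen, the product has an O4-H10 length of 0.99 Å in the path's last minimum. The saddle point itself has O4-H10 at 1.42 Å in the transition structure. The guess of 1.22 Å for O4-H10 ended up 0.20 Å too short. The potential was fitted to ωB97M-V in def2-TZVPD. A correction fitted to DFT on related steps lowered the energy of the saddle point by three tenths of a kcal/mol.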